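`[CH2:4]=[N+:5]=[N-:6].CCO[C:2]#[CH:7]`

What, at the transition state, goes with the barrier when one hydrogen on C4 gives way to a methoxycarbonyl group? Start with the parent reaction, `[CH2:4]=[N+:5]=[N-:6].CCO[C:2]#[CH:7]>>CCO[C:2]1=[CH:7][CH2:4][N:5]=[N:6]1`. Its partners are `[CH2:4]=[N+:5]=[N-:6]` and `[CH:7]#[C:2]OCC`, and C2 carries the ethoxy group. The drawn product ring has five atoms: C2, C7, C4, N5 and N6. In the reaction, C4-C7 forms, N6-C2 forms, C2-C7 drops to a double bond, and C4-N5 drops to a single bond. The other member keeps the same partner and replaces `[CH2:4]=[N+:5]=[N-:6]` by `COC(=O)[CH:4]=[N+:5]=[N-:6]`, where C4 bears one hydrogen and the ester group. The change therefore sits directly on an atom that gains a bond. N6 lies at the other end of the chain, with N5 between it and C4.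

Three things have to be known. Does the group alter the barrier at all? Does it touch the bond at its own atom? And what happens at the distant bond? Unless something else is named, barriers are counted from the separated molecules and given in electronic energy, in the gas phase, at ωB97M-V/def2-TZVP//B3LYP-D3(BJ)/def2-SVP. The calculation finds that from the hydrogen member to the methoxycarbonyl member the barrier in electronic energy above the separated molecules at ωB97M-V/def2-TZVP//B3LYP-D3(BJ)/def2-SVP in the gas phase goes up by 2.1 kcal/mol, from 18.2 kcal/mol to 20.3 kcal/mol.

A barrier alone says nothing about the structure at the saddle point, and each bond has to be examined in its own right. The bond at the changed atom comes up now: how long is C4-C7 in each member? The optimised structures show C4-C7 at 2.24 Å at the transition state of the hydrogen member and C4-C7 at 2.21 Å at the transition state of the methoxycarbonyl member. And what of the bond at the other end of the chain? In the computed structures, N6-C2 at the transition state of the methoxycarbonyl member, 2.38 Å, is shorter than that bond at the transition state of the hydrogen member, 2.51 Å.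

Lengths are one measure, and bond orders are another: the bond orders are of Wiberg's kind, in the IAO basis, at B3LYP-D3(BJ)/def2-SVP. How far have the two forming bonds come in each member? As computed, the mean share of their change in bond order that the two forming bonds have made at the transition state of the hydrogen member, 24%, and that at the transition state of the methoxycarbonyl member, 26%, are about the same. As for the place on the path, the transition state is early in both members. How evenly do the two bonds change? On the calculation's count, the synchronicity at the transition state of the methoxycarbonyl member, 0.85, is larger than that at the transition state of the hydrogen member, 0.78.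

Where does each step end? The products are `CCOC1=CCN=N1` and `CCOC1=C[C@@H](C(=O)OC)N=N1`. For this pair of products, the calculation has it that the reaction energy in electronic energy between the separate, relaxed molecules of the two sides at ωB97M-V/def2-TZVP//B3LYP-D3(BJ)/def2-SVP in the gas phase for the methoxycarbonyl member, -57.1 kcal/mol, is higher than that for the hydrogen member, -66.0 kcal/mol.

Does the N6-C2 distance at the transition state go along with the barrier here?

In this pair the lower barrier in electronic energy above the separated molecules at ωB97M-V/def2-TZVP//B3LYP-D3(BJ)/def2-SVP in the gas phase goes with the longer N6-C2 distance at the transition state.

One comparison of barriers remains. In the calculation, the barrier in electronic energy above the separated molecules at B3LYP-D3(BJ)/def2-SVP in the gas phase for the hydrogen member, 14.0 kcal/mol, is lower than that for the methoxycarbonyl member, 15.4 kcal/mol.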